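`C[c:9]1[n:6][n:5][cH:4][n:3][n:1]1.C[C:7](C)=[CH2:10]>>C[C@:9]12[N:6]=[N:5][C@H:4]([N:3]=[N:1]1)[CH2:10][C:7]2(C)C`

`C[c:9]1[n:6][n:5][cH:4][n:3][n:1]1.CC(C)[C:7](C)=[CH2:10]>>CC(C)[C@@:7]1(C)[C@@:9]2(C)[N:6]=[N:5][C@H:4]([N:3]=[N:1]2)[CH2:10]1`

As drawn, from left to right, either reaction is a Diels-Alder reaction of an azine with an alkene or allene.

Both reactions start from the same azine, a six-membered ring of four nitrogens and two carbons, with a methyl group on one carbon and a hydrogen on the other. The carbon with the methyl group is C9 and the one with the hydrogen is C4. Two nitrogen pairs link them: N1 and N3 on one side, N6 and N5 on the other. The alkene partners also share their reacting end: C10 is a methylene end, double-bonded to C7, which carries two carbon groups and no hydrogen.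

In the methyl member and the isopropyl member alike, the alkene adds across the ring. C9-C7 forms and C4-C10 forms, giving two new bonds. C7-C10 drops to a single bond. N1-N3 and N6-N5 each rise to a double bond, and C9-N1, C9-N6, N3-C4 and N5-C4 each drop to a single bond. Every atom of both partners stays in the product.

One group is changed. C7 carries two methyl groups in the methyl member, and one methyl group and one isopropyl group in the isopropyl member. The changed group sits directly on C7, an atom that gains a bond.

Each product is a bridged bicycle with C9 and C4 at the bridgeheads, linked by three bridges of two atoms each: two nitrogen-nitrogen double bonds and the C7-C10 unit.

A barrier means, for both members, the height above the separated molecules; the barriers are given at B3LYP-D3(BJ)/def2-SVP, in the gas phase, all of them; one set of geometries, from B3LYP-D3(BJ)/def2-SVP, serves both kinds of energy, and the harmonic frequencies come from there too; two barriers that lie 1.0 kcal/mol or less apart count as too close to call; 298.15 K and 1 atm, ideal gas, are the conditions of the free energies; from two separated molecules a barrier in free energy also counts the free motion that is lost when the two move as one at the saddle point, which the electronic energy leaves out.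

In electronic energy, the methyl member has a barrier of 10.6 kcal/mol and the isopropyl member one of 11.0 kcal/mol; with 0.4 kcal/mol between the two, the barriers are too close to call.

In free energy one finds a barrier of 26.5 kcal/mol for the methyl member and of 28.1 kcal/mol for the isopropyl member; between the two lies a gap of 1.6 kcal/mol, the methyl member being the lower.

The barriers move by +15.9 kcal/mol for the methyl member and by +17.1 kcal/mol for the isopropyl member between electronic energy and free energy; the isopropyl member's barrier less the methyl member's makes a gap of +0.4 kcal/mol before the change and of +1.6 kcal/mol after, a move of 1.2 kcal/mol.

Over 319 counted pairs, made of 277 reactions of this class, 15.9 kcal/mol is the median size of a barrier's move and 0.6 kcal/mol that of a gap's; eight of ten gaps move by 1.1 kcal/mol or less; where the gap is called in electronic energy, in 193 pairs, the order holds in free energy in 157, turns in none and is too close to call in 36; this pair is one of those counted.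

Should a further pair of this class come up, take the gap in electronic energy as the estimate of the gap in free energy, usually to within 1.1 kcal/mol; against a gap's 0.6 kcal/mol, a barrier's own median move is 15.9 kcal/mol: twice as much or more; none of these numbers says how accurate the harmonic treatment is.

For this pair the gap's move is 1.2 kcal/mol: beyond the 1.1 kcal/mol that covers eight cases of ten; in electronic energy the two are too close to call; in free energy the methyl member has the lower barrier.

How often such an estimate holds was counted on some computed cases of the class; for further cases it may hold less often.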